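`CC(=O)OC[C:3]1=[CH:13][CH:2]=[C:8](C)[CH2:10][CH2:12]1.[CH:7]#[CH:9]`

Two bonds have to form, H10-C7 and H12-C9, and two have to break, H10-C10 and C12-H12, in this reaction: `CC(=O)OC[C:3]1=[CH:13][CH:2]=[C:8](C)[CH2:10][CH2:12]1.[CH:7]#[CH:9]>>CC(=O)OC[c:3]1[cH:13][cH:2][c:8](C)[cH:10][cH:12]1.[CH2:7]=[CH2:9]`. Reading the drawing: the six-membered ring of `CC(=O)OC[C:3]1=[CH:13][CH:2]=[C:8](C)[CH2:10][CH2:12]1` has C10 and C12 as its two neighbouring saturated carbons, each giving up one of its hydrogens. C8 carries the methyl group, and C3 carries the methylene that holds the ester group. Both hydrogens go to `[CH:7]#[CH:9]`, one to C7 and one to C9. C7-C9 is drawn triple on the left and double on the right, and the ring comes out as the benzene ring of `CC(=O)OCc1ccc(C)cc1`. The step drawn here, read from left to right, is a transfer of two hydrogens from a cyclohexadiene to an alkyne, drawn as one step.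

So what do I mean when I write down the barrier of this saddle point? How high is it in my reference convention, how does the figure move with the kind of energy, and how does it move with the level?

What follows is electronic energy at ωB97M-V/def2-TZVP on geometries from B3LYP-D3(BJ)/def2-SVP in the gas phase, with each barrier counted from the separated molecules, wherever nothing else is named. There, the climb comes out as a barrier of 33.4 kcal/mol above the separated molecules, in electronic energy at ωB97M-V/def2-TZVP//B3LYP-D3(BJ)/def2-SVP in the gas phase.

Now the kinds of energy, one at a time. Zero-point energy is the vibrational energy a molecule keeps even in its lowest vibrational state. Including it gives a barrier of 30.8 kcal/mol above the separated molecules, in electronic energy with zero-point energy at ωB97M-V/def2-TZVP//B3LYP-D3(BJ)/def2-SVP in the gas phase. For comparison, at B3LYP-D3(BJ)/def2-SVP in the gas phase, electronic energy with zero-point energy in place of electronic energy lowers the barrier, counted from the separated molecules, by 2.6 kcal/mol. Enthalpy places the saddle point at a barrier of 29.9 kcal/mol above the separated molecules, in enthalpy at ωB97M-V/def2-TZVP//B3LYP-D3(BJ)/def2-SVP in the gas phase. Likewise, at B3LYP-D3(BJ)/def2-SVP in the gas phase, enthalpy in place of electronic energy lowers the barrier, counted from the separated molecules, by 3.5 kcal/mol. Free energy brings a barrier of 40.6 kcal/mol above the separated molecules, in free energy (harmonic, 1 atm) at ωB97M-V/def2-TZVP//B3LYP-D3(BJ)/def2-SVP in the gas phase. Likewise, at B3LYP-D3(BJ)/def2-SVP in the gas phase, free energy (harmonic, 1 atm) in place of electronic energy raises the barrier, counted from the separated molecules, by 7.2 kcal/mol. Handling the low modes separately gives a barrier of 40.9 kcal/mol above the separated molecules, in free energy (low modes after Grimme, 1 atm) at ωB97M-V/def2-TZVP//B3LYP-D3(BJ)/def2-SVP in the gas phase. Then the standard state: switching it brings a barrier of 38.7 kcal/mol above the separated molecules, in free energy (harmonic, 1 M) at ωB97M-V/def2-TZVP//B3LYP-D3(BJ)/def2-SVP in the gas phase and, with the low modes handled separately, a barrier of 39.0 kcal/mol above the separated molecules, in free energy (low modes after Grimme, 1 M) at ωB97M-V/def2-TZVP//B3LYP-D3(BJ)/def2-SVP in the gas phase.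

Next the levels. Keeping the structures of the saddle point and of the minima on both sides as B3LYP-D3(BJ)/def2-SVP gave them, the barrier in electronic energy above the separated molecules in the gas phase is 21.6 kcal/mol at B3LYP-D3(BJ)/def2-SVP, 32.5 kcal/mol at M06-2X/6-311+G(d,p), 30.7 kcal/mol at M06-2X/6-31G(d), 33.0 kcal/mol at M06-2X/def2-TZVP and 33.4 kcal/mol at ωB97M-V/def2-TZVP. Each of the other levels can also be set against the one that produced the geometries, so I take them one by one. Starting with the first of them, in electronic energy in the gas phase, the change from B3LYP-D3(BJ)/def2-SVP to M06-2X/6-311+G(d,p)//B3LYP-D3(BJ)/def2-SVP raises the barrier, counted from the separated molecules, by 10.9 kcal/mol. Next, in electronic energy in the gas phase, the change from B3LYP-D3(BJ)/def2-SVP to M06-2X/6-31G(d)//B3LYP-D3(BJ)/def2-SVP raises the barrier, counted from the separated molecules, by 9.1 kcal/mol. And finally, in electronic energy in the gas phase, the change from B3LYP-D3(BJ)/def2-SVP to M06-2X/def2-TZVP//B3LYP-D3(BJ)/def2-SVP raises the barrier, counted from the separated molecules, by 11.4 kcal/mol.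

Where does the step lead? The path closes with a reaction energy of -52.5 kcal/mol between the minima at the two ends of the path, in electronic energy at B3LYP-D3(BJ)/def2-SVP in the gas phase. The path also carries a reaction energy of -48.2 kcal/mol between the minima at the two ends of the path, in electronic energy at ωB97M-V/def2-TZVP//B3LYP-D3(BJ)/def2-SVP in the gas phase.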